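`C[BH-:8](C)[N+:9](c1cccc(Cl)c1)=[CH2:6]>>C[B:8](C)[N:9](c1cccc(Cl)c1)[CH3:6]`

`CCC[N+:9]([BH-:8](C)C)=[CH2:6]>>CCC[N:9]([B:8](C)C)[CH3:6]`

Taken from left to right as drawn, the one reaction is a hydride shift from boron to carbon in the Lewis adduct of a borane and an imine and so is the other.

The 3-chlorophenyl member and the propyl member share one core: B8 with its two methyl groups, bonded to N9, and a methylene end, C6, on the same nitrogen. On the left-hand side of each reaction stands a single molecule in which B8 carries H8 and a formal negative charge, while N9 carries a formal positive charge and is double-bonded to C6. On the right-hand side stands a single uncharged molecule in which B8 has three bonds, to N9 and to the two methyl carbons, and C6 is now a methyl group on N9, with the former H8 as one of its hydrogens. In both members H8-C6 forms, B8-H8 breaks, and C6-N9 drops to a single bond. The one group that is changed is the third substituent on N9, an atom whose bonds change, and it stands there on both sides, next to B8 and C6. In the 3-chlorophenyl member it is a benzene ring joined through one ring carbon, with chlorine meta to that carbon. In the propyl member it is a straight chain of three carbons joined through its end carbon.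

Reaction energies are ranked with their signs, the more negative being the lower, and not ranked at 1.0 kcal/mol or less apart; the four reaction energies are electronic energies, computed for the gas phase; the four numbers rest on the structures optimised at B3LYP-D3(BJ)/def2-SVP; a reaction energy is, for both members, the difference between the reactant and the product, each at its lowest located minimum, left-hand side subtracted from right-hand side.

Taken at M06-2X/def2-TZVP, the reaction energy is -38.5 kcal/mol in the 3-chlorophenyl member's case and -34.6 kcal/mol in the propyl member's: a difference of 3.9 kcal/mol, and the 3-chlorophenyl member lies lower.

For the reaction energy at ωB97M-V/def2-TZVP the calculation returns -38.5 kcal/mol for the 3-chlorophenyl member and -34.7 kcal/mol for the propyl member: a difference of 3.8 kcal/mol, and the 3-chlorophenyl member lies lower.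

The difference, the propyl member's reaction energy less the 3-chlorophenyl member's, is what a formal exchange would cost or give: the propyl member's reaction forwards together with the 3-chlorophenyl member's backwards.

On going from M06-2X/def2-TZVP to ωB97M-V/def2-TZVP the reaction energy of the 3-chlorophenyl member shifts by 0.0 kcal/mol, the one of the propyl member by -0.1 kcal/mol; the difference reads +3.9 kcal/mol at M06-2X/def2-TZVP and +3.8 kcal/mol at ωB97M-V/def2-TZVP and so changes by 0.1 kcal/mol.

In this class, where 115 pairs of 80 reactions are counted, signs aside, the median is 0.6 kcal/mol for a reaction energy's shift and 0.2 kcal/mol for a difference's change, and 0.4 kcal/mol bounds the change in eight pairs out of ten; ranking is possible at M06-2X/def2-TZVP for 82 pairs: at ωB97M-V/def2-TZVP the ranking comes out the same in 78, opposite in none, too close to call in 4; this pair is part of that count.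

For a pair of the class that was not counted, carry the difference at M06-2X/def2-TZVP over unchanged; eight times out of ten the difference at ωB97M-V/def2-TZVP lies within 0.4 kcal/mol of that; of the 82 ranked pairs the ranking survives in 78; for a single reaction energy the median shift is 0.6 kcal/mol, two times the difference's 0.2 kcal/mol or more; the 0.4 kcal/mol reflects how the differences scatter, not how accurate either level is.

This pair: a change of 0.1 kcal/mol in the difference, within the 0.4 kcal/mol that covers eight pairs in ten; the 3-chlorophenyl member stays the lower member, at M06-2X/def2-TZVP and at ωB97M-V/def2-TZVP.

How often such an estimate holds was counted on some computed cases of the class; for further cases it may hold less often.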